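In `C[C:3](Cl)=[C:1]=O.C[C:7](Cl)=[C:8]=O>>C[C@:3]1(Cl)[C:1](=O)[C@@:7](C)(Cl)[C:8]1=O` the bonds to make are C3-C8 and C1-C7, and the bonds to give up are the double bonds C3-C1 and C7-C8, each of which drops to a single bond. No bond breaks outright. Both starting molecules are the same ketene, drawn twice so that each atom can be followed. In one copy C3 carries a methyl group and a chlorine and is doubly bonded to C1, and C1 is doubly bonded to its oxygen. In the other copy C7 carries the methyl group and the chlorine, and C8 is the carbon with the oxygen. Each molecule therefore brings one substituted end carbon and one carbonyl carbon.

The product shows how these pair up: each substituted end carbon is bonded to the carbonyl carbon of the other molecule. C3 is joined to C8, and C7 is joined to C1. Walk round the product and you meet C3, C1, C7 and C8, then C3 again, a four-membered ring made of carbon alone. In that ring the two chlorine-bearing carbons are not neighbours, and neither are the two carbonyl carbons, so substituted and carbonyl positions alternate and the product is a ring diketone. Neither oxygen gains a new bond: each stays on its carbon as a ketone oxygen, and C1 and C8 each have two ring neighbours. C3 and C7 each end with four single bonds, to a methyl group, a chlorine and two ring carbons, and both are stereocentres as drawn. Every atom of the two starting molecules is still there in the product, both chlorines included. C3-C8 and C1-C7 form in the same step.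

Each number in a solvent rests on single points at the gas-phase geometries, in electronic energy at B3LYP-D3(BJ)/def2-SVP, and is set against the gas phase; the barrier is counted from the complex of the two partners; up to 0.5 kcal/mol counts as about the same.

The calculation finds a barrier of 14.1 kcal/mol in the gas phase for this step.

In acetonitrile the conductor-like model lowers the barrier by 2.7 kcal/mol and SMD lowers it by 2.5 kcal/mol.

In toluene the conductor-like model lowers the barrier by 1.4 kcal/mol and SMD lowers it by 0.9 kcal/mol.

In the conductor-like model the barrier comes out 1.3 kcal/mol lower in acetonitrile than in toluene.

Charges are IAO charges.

The labelled atoms are, as drawn, C3 and C7, the carbons bearing the methyl groups and chlorines, and C1 and C8, the carbons bearing oxygen; at them C3-C8 and C1-C7 form, and C3-C1 and C7-C8 each drop to a single bond.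

At the transition state the labelled atoms bear about as much charge, signs aside, as at the reactant end of the path.

Of every 100 steps computed alike whose labelled atoms bear about as much charge, signs aside, at the transition state, acetonitrile in the conductor-like model lowers the barrier in 51, leaves it about the same in 33 and raises it in 16: this step is one of the 51 with the lower barrier; in SMD acetonitrile lowers this step's barrier.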